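`O=c1o[cH:7][cH:9][c:6](C(F)(F)F)[cH:5]1.[CH:8]#[CH:1]>>O=C1O[C@@H:7]2[CH:9]=[C:6](C(F)(F)F)[C@H:5]1[CH:8]=[CH:1]2`

`O=c1o[cH:7][cH:9][c:6](C(F)(F)F)[cH:5]1.FC(F)(F)[C:1]#[CH:8]>>O=C1O[C@H:7]2[CH:9]=[C:6](C(F)(F)F)[C@@H:5]1[CH:8]=[C:1]2C(F)(F)F`

Read from left to right, both reactions drawn here are of one class: each is a Diels-Alder reaction of a 2-pyrone with an alkyne.

The single change between the two structures lies on C1 of the alkyne: the hydrogen member carries a hydrogen atom there, the trifluoromethyl member a trifluoromethyl group. The other alkyne carbon, C8, bears a hydrogen atom in both members. The pyrone is the same molecule in both reactions, a six-membered lactone ring. Its ring oxygen is bonded to the carbonyl carbon and to C7, and the ring atoms C7, C9, C6 and C5 complete the path back to the carbonyl carbon. C6 carries a trifluoromethyl group of its own in both members, while C5, C7 and C9 each carry a hydrogen atom.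

In both reactions, C5-C8 forms and C7-C1 forms, and no bond breaks. As drawn, C5-C6 and C9-C7 each drop to a single bond, C6-C9 rises to a double bond, and the triple bond C8-C1 becomes a double bond. The group that differs therefore sits directly on an atom that gains a bond, and the new partner of that atom, C7, is the ring carbon bonded to the ring oxygen.

Each product is a bicyclic lactone with C5 and C7 as bridgeheads. Three bridges link them: the carbonyl carbon with the ring oxygen, the alkene C6-C9, and the alkene C8-C1. The product of the trifluoromethyl member has trifluoromethyl groups on C6 and C1, that of the hydrogen member on C6 alone.

Two barriers that lie 1.0 kcal/mol or less apart count as too close to call; the two barriers have the same kind of zero: the separated molecules; both kinds of energy rest on the geometries computed at B3LYP-D3(BJ)/def2-SVP, and the harmonic frequencies are computed there too; all barriers here come from one level, B3LYP-D3(BJ)/def2-SVP, in the gas phase; zero-point-corrected means that the zero-point energy of the harmonic vibrations is added to the electronic energy.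

In electronic energy the calculation gives 17.7 kcal/mol for the hydrogen member and 14.2 kcal/mol for the trifluoromethyl member: the trifluoromethyl member has the lower barrier, by 3.5 kcal/mol.

The hydrogen member comes to a barrier of 18.7 kcal/mol in the zero-point-corrected energy, the trifluoromethyl member to one of 14.9 kcal/mol: the trifluoromethyl member has the lower barrier, by 3.8 kcal/mol.

With the change of the kind of energy the hydrogen member's barrier moves by +1.0 kcal/mol and the trifluoromethyl member's by +0.7 kcal/mol; the gap between the two, counted as the trifluoromethyl member's barrier less the hydrogen member's, changes from -3.5 kcal/mol to -3.8 kcal/mol, by 0.3 kcal/mol.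

For the 533 pairs counted in this class, which 315 reactions make up, a gap moves by 0.2 kcal/mol in the median where a barrier moves by 0.7 kcal/mol (sizes alone), and by 0.3 kcal/mol or less in eight pairs of ten; of the 344 pairs whose gap is called in electronic energy, the order in the zero-point-corrected energy is the same in 336, the reverse in none and too close to call in 8; this pair is among those counted.

For a further pair of this class, the gap in electronic energy stands for the gap in the zero-point-corrected energy, give or take 0.3 kcal/mol in eight cases of ten; a barrier by itself moves by 0.7 kcal/mol in the median, at least twice as far as a gap (0.2 kcal/mol); the 0.3 kcal/mol comes from the spread of the gaps' moves and says nothing of the error of the harmonic treatment.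

Here the gap moves by 0.3 kcal/mol, which is within the allowance of 0.3 kcal/mol; the pair's order holds: the trifluoromethyl member has the lower barrier in electronic energy and in the zero-point-corrected energy.

How often such an estimate holds was counted on some computed cases of the class; for further cases it may hold less often.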